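The forecaster could see the two drawn structures, the list of bonds that change, and the method to be used; it could see no energy, no distance and no bond order. The reactant `C[c:2]1[c:1](C)[nH][c:6](=O)[nH:5]1` is a five-membered ring in which the carbonyl carbon C6 sits between two ring nitrogens, one of them N5, while C1 and C2 each bear a methyl group. The product `[H]/[N:5]=[C:2](\C)[C:1]1(C)N[C:6]1=O` holds a three-membered ring made of C1, C6 and the nitrogen that never leaves C6, with an imine outside that ring. To get from one to the other, C6-C1 forms and N5-C6 breaks. N5-C2 rises to a double bond, and C2-C1 drops to a single bond. The four atoms C1, C2, N5 and C6 make up the ring of reacting atoms at the transition state.

The forecaster pictured the step as a shift of the carbonyl carbon from N5 to C1 across the unit of C1 and C2. It reasoned that a shift of this kind should lack an easy pathway in which everything moves at once. The forecaster argued that the cyclic delocalization of the reactant would be given up, and it thought that the small ring of the product should lie high in energy. The methyl groups were expected to help only slightly. The forecaster held that the nitrogen staying on C6 would keep supporting the carbonyl carbon, but it judged that this support could not pay for closing the small ring. From these costs a very high barrier was expected. The forecaster inferred that a product so high in energy should pull the transition state toward its own shape. It therefore expected a late transition state, with C6 already drawn close to C1. The bond from C6 to N5 was expected to be stretched yet still partly in place, and the two distances should come out close to each other.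

The geometry comes first. The calculation gives N5-C6 at 1.39 Å at the reactant end of the path, and for the new bond it gives C6-C1 at 1.49 Å at the product end of the path. At the saddle point it finds lengths of 1.99 Å for C6-C1 and 2.19 Å for N5-C6 at the transition state. For the electronic side, by bond order is meant the Wiberg bond order in the IAO basis, by charge the IAO charge, at B3LYP-D3(BJ)/def2-SVP. The calculation gives a bond order of 0.27 for C6-C1 at the transition state and a bond order of 0.25 for N5-C6. Measured against the end points, C6-C1 has made 30% of its change in bond order, whereas N5-C6 has made 80% of its change in bond order. On the sequence, along the path C6-C1 lags behind N5-C6, and the path runs in one stage. The two bonds of the frame stand between their drawn values: the calculation gives a bond order of 1.54 for N5-C2 at the transition state and a bond order of 1.28 for C2-C1. The charges tell where the electrons of the opening bond go. On the nitrogen the calculation gives a charge of -0.31 e on N5 at the reactant end of the path and then a charge of -0.56 e on N5 at the transition state. On the carbonyl carbon it gives a charge of 0.47 e on C6 at the reactant end of the path and then a charge of 0.56 e on C6 at the transition state.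

The question of height remains. For the energies, what follows is electronic energy at ωB97M-V/def2-TZVP on geometries from B3LYP-D3(BJ)/def2-SVP in the gas phase wherever nothing else is named, with each barrier counted from the minimum at the reactant end of the path. The calculation gives a barrier of 84.7 kcal/mol in electronic energy above the minimum at the reactant end of the path at ωB97M-V/def2-TZVP//B3LYP-D3(BJ)/def2-SVP in the gas phase. For the whole step it gives a reaction energy of 52.4 kcal/mol in electronic energy between the minima at the two ends of the path at ωB97M-V/def2-TZVP//B3LYP-D3(BJ)/def2-SVP in the gas phase.

The guesses can now be taken one by one. On the forming bond, the blind forecast of 1.95 Å for C6-C1 at the transition state came out 0.04 Å too short, which counts as a hit. On the breaking bond, the forecast of 2.00 Å for N5-C6 came out 0.19 Å too short. On the place of the saddle point along the path, the blind forecast that the transition state would be late does not hold: the transition state is central. On the height, the blind forecast of 68.0 kcal/mol for the barrier in electronic energy above the minimum at the reactant end of the path at ωB97M-V/def2-TZVP//B3LYP-D3(BJ)/def2-SVP in the gas phase came out 16.7 kcal/mol too low.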